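In `C[C:2]#[N+:1][N-:6][C:9](F)=[CH2:5]>>C[C:2]1=[N:1][N:6]=[C:9](F)[CH2:5]1`, a methyl group sits on C2 and a fluorine atom sits on C9, the neighbour of the methylene end C5. C2 carries the triple bond to N1, which bears the positive formal charge. N6, bonded to both N1 and C9, bears the negative one.

What must change to reach the right-hand side? C2 and C5 join: C2-C5 forms, and it is the one new bond as drawn. N6-C9 rises to a double bond and C9-C5 drops to a single bond. C2-N1 stands triple on the left and double on the right. The product is a neutral ring of five atoms. The step drawn here, read from left to right, is a 1,5-electrocyclisation of an N-vinyl nitrile imine.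

Where does the calculation stand? The saddle point and the minima on both sides were optimised at B3LYP-D3(BJ)/def2-SVP, and every other level named here is a single point on those geometries. How high is the barrier to closing C2-C5, and how far does that number differ from level to level? Energies are given in electronic energy at B3LYP-D3(BJ)/def2-SVP in the gas phase, unless something else is named, and a barrier is counted from the reactant at its lowest located minimum.

What does each other level do to the barrier? The opening case has the functional name of the geometry's own level and another basis set. Set against B3LYP-D3(BJ)/def2-SVP, B3LYP-D3(BJ)/6-31G(d)//B3LYP-D3(BJ)/def2-SVP lowers the barrier, counted from the reactant at its lowest located minimum, by 2.1 kcal/mol, both in electronic energy in the gas phase. Three levels with other functional names remain. For the first of them, set against B3LYP-D3(BJ)/def2-SVP, M06-2X/def2-TZVP//B3LYP-D3(BJ)/def2-SVP moves the barrier, counted from the reactant at its lowest located minimum, by 0.3 kcal/mol, which counts as about the same, both in electronic energy in the gas phase. For the second, set against B3LYP-D3(BJ)/def2-SVP, PBE0-D3(BJ)/def2-TZVP//B3LYP-D3(BJ)/def2-SVP lowers the barrier, counted from the reactant at its lowest located minimum, by 2.0 kcal/mol, both in electronic energy in the gas phase. For the third, set against B3LYP-D3(BJ)/def2-SVP, ωB97M-V/def2-TZVP//B3LYP-D3(BJ)/def2-SVP lowers the barrier, counted from the reactant at its lowest located minimum, by 3.7 kcal/mol, both in electronic energy in the gas phase.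

How high is the barrier itself, level by level? In the calculation, with the saddle point and the minima on both sides kept as optimised at B3LYP-D3(BJ)/def2-SVP, the barrier in electronic energy above the reactant at its lowest located minimum in the gas phase comes to 19.1 kcal/mol at B3LYP-D3(BJ)/def2-SVP, 17.0 kcal/mol at B3LYP-D3(BJ)/6-31G(d), 19.4 kcal/mol at M06-2X/def2-TZVP, 17.1 kcal/mol at PBE0-D3(BJ)/def2-TZVP and 15.4 kcal/mol at ωB97M-V/def2-TZVP.

What energy separates the two sides of the drawn step? The ring closure comes out with a -36.5 kcal/mol reaction energy in electronic energy between the separate, relaxed molecules of the two sides at B3LYP-D3(BJ)/def2-SVP in the gas phase. Next stands a -41.1 kcal/mol reaction energy in electronic energy between the separate, relaxed molecules of the two sides at B3LYP-D3(BJ)/6-31G(d)//B3LYP-D3(BJ)/def2-SVP in the gas phase. Then comes a -42.3 kcal/mol reaction energy in electronic energy between the separate, relaxed molecules of the two sides at M06-2X/def2-TZVP//B3LYP-D3(BJ)/def2-SVP in the gas phase. The step also carries a -43.3 kcal/mol reaction energy in electronic energy between the separate, relaxed molecules of the two sides at PBE0-D3(BJ)/def2-TZVP//B3LYP-D3(BJ)/def2-SVP in the gas phase. The final entry for this ring is a -48.0 kcal/mol reaction energy in electronic energy between the separate, relaxed molecules of the two sides at ωB97M-V/def2-TZVP//B3LYP-D3(BJ)/def2-SVP in the gas phase.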